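The step as drawn is `CC(C)[C:7]([O:1][CH2:8][CH:6]=[CH2:3])=[S:4]>>CC(C)[C:7](=[O:1])[S:4][CH2:3][CH:6]=[CH2:8]`. C7 carries an isopropyl group, the doubly bonded sulfur S4 and the oxygen O1. O1 carries an allyl group: its methylene carbon C8 is bonded to O1, and its terminal methylene carbon C3 is doubly bonded to C6.

Which bonds must change? S4-C3 forms and O1-C8 breaks. In the drawing, C7-O1 rises to a double bond and S4-C7 drops to a single bond. Along the allyl chain, C8-C6 rises to a double bond and C6-C3 drops to a single bond.

As drawn, from left to right, this step is a concerted [3,3] rearrangement of an O-allylic thiono compound to the S-allylic thiolo compound.

What shape do the reacting atoms take? At the transition state they form a ring of six atoms, and its shape is a chair.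

What would one expect from these structures? The forecaster reasoned that the new carbon-oxygen double bond would be much stronger than the lost carbon-sulfur double bond. The forecaster expected a clearly downhill reaction, even with a weaker single bond to sulfur. The forecaster thought that thiocarbonyl compounds would rearrange more readily than their oxygen analogues. It reasoned that the polarizable sulfur lone pairs would help the forming bond at long distance. The forecaster judged that the chair would avoid the eclipsing of the boat. A barrier below that of an ordinary ester would then be expected.

How high is the barrier? Barriers are counted from the reactant at its lowest located minimum; unless something else is named they are given in electronic energy, in the gas phase, at ωB97M-V/def2-TZVP//B3LYP-D3(BJ)/def2-SVP. The calculation arrives at a barrier in electronic energy above the reactant at its lowest located minimum at ωB97M-V/def2-TZVP//B3LYP-D3(BJ)/def2-SVP in the gas phase that comes to 34.7 kcal/mol. The blind forecast of 26.0 kcal/mol for the barrier in electronic energy above the reactant at its lowest located minimum at ωB97M-V/def2-TZVP//B3LYP-D3(BJ)/def2-SVP in the gas phase was 8.7 kcal/mol too low.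

What becomes of that figure in other kinds of energy? Zero-point energy comes in with a barrier in electronic energy with zero-point energy above the reactant at its lowest located minimum at ωB97M-V/def2-TZVP//B3LYP-D3(BJ)/def2-SVP in the gas phase that comes to 33.1 kcal/mol. Enthalpy is the next kind, with a barrier in enthalpy above the reactant at its lowest located minimum at ωB97M-V/def2-TZVP//B3LYP-D3(BJ)/def2-SVP in the gas phase that comes to 33.0 kcal/mol.

The quantity that enters a rate expression comes next, the height of the saddle point over the reactant with thermal terms counted. Its harmonic form gives a barrier in free energy (harmonic, 1 atm) above the reactant at its lowest located minimum at ωB97M-V/def2-TZVP//B3LYP-D3(BJ)/def2-SVP in the gas phase that comes to 33.4 kcal/mol. The low-mode treatment and the change of standard state bring a barrier in free energy (low modes after Grimme, 1 M) above the reactant at its lowest located minimum at ωB97M-V/def2-TZVP//B3LYP-D3(BJ)/def2-SVP in the gas phase that comes to 33.4 kcal/mol.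

What do other functionals make of the same structures? On the geometries optimised at B3LYP-D3(BJ)/def2-SVP, the saddle point's and those of the minima on both sides, the barrier in electronic energy above the reactant at its lowest located minimum in the gas phase comes to 30.1 kcal/mol at B3LYP-D3(BJ)/def2-SVP, 35.9 kcal/mol at M06-2X/def2-TZVP, 33.2 kcal/mol at PBE0-D3(BJ)/def2-SVP, 36.4 kcal/mol at ωB97X-D/def2-SVP and 34.7 kcal/mol at ωB97M-V/def2-TZVP.

What does a surrounding medium change? Here, going from the gas phase to a conductor-like polarizable continuum model of toluene at B3LYP-D3(BJ)/def2-SVP, in electronic energy, lowers the barrier, counted from the reactant at its lowest located minimum, by 1.1 kcal/mol. Beside it, going from the gas phase to a conductor-like polarizable continuum model of acetonitrile at B3LYP-D3(BJ)/def2-SVP, in electronic energy, lowers the barrier, counted from the reactant at its lowest located minimum, by 2.1 kcal/mol.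

Where does the step lead? The path ends with a reaction energy in electronic energy between the minima at the two ends of the path at ωB97M-V/def2-TZVP//B3LYP-D3(BJ)/def2-SVP in the gas phase that comes to -12.5 kcal/mol. The balance shows a reaction energy in electronic energy between the separate, relaxed molecules of the two sides at ωB97M-V/def2-TZVP//B3LYP-D3(BJ)/def2-SVP in the gas phase that comes to -13.7 kcal/mol. The blind forecast of -18.0 kcal/mol for the reaction energy in electronic energy between the separate, relaxed molecules of the two sides at ωB97M-V/def2-TZVP//B3LYP-D3(BJ)/def2-SVP in the gas phase was 4.3 kcal/mol too low.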